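`COC(=O)[C@@H]1[C@@H]([N+](=O)[O-])[C@H:6]2[C:1](=O)[O:3][C@@H:7]1[CH:5]=[CH:8]2`

The nitro group sits on the ring carbon next to C6 and the methyl ester group on the ring carbon next to C7, in this reaction as drawn: `COC(=O)[C@@H]1[C@@H]([N+](=O)[O-])[C@H:6]2[C:1](=O)[O:3][C@@H:7]1[CH:5]=[CH:8]2>>O=[C:1]=[O:3].COC(=O)[C@@H]1[C@@H]([N+](=O)[O-])[CH:6]=[CH:8][CH:5]=[CH:7]1`. As drawn, from left to right, this step is a retro-Diels-Alder loss of carbon dioxide from the bicyclic adduct of a 2-pyrone and an alkene.

Left side, one molecule: a bicycle whose bridgehead carbons are C6 and C7, joined by three bridges of two atoms each. One bridge is the lactone unit, C1 with its carbonyl oxygen plus the ring oxygen O3. The second is the alkene pair C8 and C5. The third holds the two substituted carbons from above.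

Right side, two molecules. One is carbon dioxide, made of C1, O3 and the carbonyl oxygen that C1 already carried. The other is a cyclohexadiene, a single ring of six carbons.

Two bonds break: C6-C1, a carbon-carbon bond to the carbonyl carbon, and C7-O3, the alkyl-oxygen bond of the lactone. The product side has no bond between atoms that were unbonded on the left; its new double bonds lie on existing links. C6-C8 rises to a double bond, C5-C7 rises to a double bond, and C8-C5 drops to a single bond. O3-C1 rises to a double bond, the second carbon-oxygen double bond of carbon dioxide. C6 and C7 are stereocentres on the left, each with one hydrogen, and alkene carbons on the right, at the two ends of the diene chain C6, C8, C5, C7.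

In this class one molecule becomes two; both reaction energies are differences between the separate, relaxed molecules of the two sides, product side less reactant side; geometries, harmonic frequencies and energies are all computed at B3LYP-D3(BJ)/def2-SVP in the gas phase. For this step the calculation gives a reaction energy of -5.8 kcal/mol in electronic energy and of -9.3 kcal/mol with zero-point energy: its correction is -3.5 kcal/mol. Zero-point energy is what vibrations hold even at absolute zero; where one molecule splits, some of its vibrations turn into translation and rotation of the two parts, which takes from the product side's zero-point energy. Leaving the class aside and counting all 8,144 computed steps in which one molecule becomes two, none larger than 24 non-hydrogen atoms, around a median of -3.8 kcal/mol, four in five of the corrections lie from -5.0 kcal/mol to -2.4 kcal/mol; without a class to go by, the estimate is the electronic reaction energy less 3.8 kcal/mol, give or take 1.4 kcal/mol. In this class by itself 384 steps are counted: a median correction of -3.6 kcal/mol, with four in five from -3.8 kcal/mol to -3.1 kcal/mol; the step told here stands inside that range. The class's rule gives a further step's reaction energy with zero-point energy as its electronic reaction energy less 3.6 kcal/mol, give or take 0.5 kcal/mol, that range's farthest reach from its median; a margin here is on the correction alone, not on the reaction energy's own accuracy. Worked on this step, the rule by the count of molecules gives -9.6 kcal/mol; computed: -9.3 kcal/mol; 0.3 kcal/mol apart, inside the count's margin of 1.4 kcal/mol. With the class's median instead, -5.8 kcal/mol less 3.6 kcal/mol makes -9.4 kcal/mol, 0.1 kcal/mol away from the computed -9.3 kcal/mol, inside the class's margin of 0.5 kcal/mol; on this step the class's rule is the closer of the two.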